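`COC(=O)[C:1]1=[CH:6][CH:3]=[CH:4][CH2:2][S:5]1>>COC(=O)[C:1](/[CH:6]=[CH:3]\[CH:4]=[CH2:2])=[S:5]`

`CCC(=O)[C:1]1=[CH:6][CH:3]=[CH:4][CH2:2][S:5]1>>CCC(=O)[C:1](/[CH:6]=[CH:3]\[CH:4]=[CH2:2])=[S:5]`

Taken from left to right as drawn, the one reaction is a six-electron ring opening of a 2H-thiopyran, in which the bond from sulfur to the saturated ring carbon breaks, to an open-chain thiocarbonyl compound with a cis middle double bond and so is the other.

The methoxycarbonyl member and the propanoyl member share one framework: the five carbons C1, C6, C3, C4 and C2 form an unbranched line on both sides of each reaction, and S5 is bonded to C1 on both sides. On the left-hand side, S5 also links C1 to C2, so the line is closed into a six-membered ring in which C2 is a methylene carbon. On the right-hand side stands an open chain with S5 as a terminal sulfur on C1 and C2 as a methylene end. S5-C2 breaks. S5-C1 rises to a double bond, C2-C4 rises to a double bond, and C3-C6 rises to a double bond. C4-C3 drops to a single bond, and C6-C1 drops to a single bond. The one group that is changed is the carbonyl group on C1: its carbonyl carbon bears a methoxy group in the methoxycarbonyl member and an ethyl group in the propanoyl member. On the left-hand side this group stands on the ring carbon C1, and on the right-hand side on the thiocarbonyl carbon C1. On each side it therefore sits on an atom whose bonds change, and the methoxy or ethyl group lies one atom further off.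

The four numbers rest on the structures optimised at B3LYP-D3(BJ)/def2-SVP; lower means further towards the negative; at 1.0 kcal/mol or less apart, two reaction energies are too close to call; neither the kind of energy nor the medium changes: each number is an electronic reaction energy in the gas phase; both reaction energies are defined alike: the difference between the reactant and the product, each at its lowest located minimum, with the left-hand side subtracted.

At B3LYP-D3(BJ)/def2-SVP the methoxycarbonyl member shows a reaction energy of 19.2 kcal/mol, the propanoyl member one of 16.6 kcal/mol: the propanoyl member is lower in reaction energy by 2.6 kcal/mol.

At B3LYP-D3(BJ)/def2-TZVP, 19.9 kcal/mol is computed as the reaction energy of the methoxycarbonyl member, 17.5 kcal/mol as that of the propanoyl member, so that the propanoyl member lies 2.4 kcal/mol lower.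

On paper, the propanoyl member's reaction forwards and the methoxycarbonyl member's backwards add up to an exchange, whose energy is the propanoyl member's reaction energy less the methoxycarbonyl member's.

As the level changes, the methoxycarbonyl member's reaction energy shifts by +0.7 kcal/mol, the propanoyl member's by +0.9 kcal/mol: the difference goes from -2.6 kcal/mol to -2.4 kcal/mol, a change of 0.2 kcal/mol.

Within the class (263 counted pairs from 242 reactions), the median shift of a reaction energy is 0.6 kcal/mol in size, the median change of a difference 0.4 kcal/mol; eight in ten differences change by 0.7 kcal/mol or less; of 222 pairs with a lower member at B3LYP-D3(BJ)/def2-SVP, that member is still the lower at B3LYP-D3(BJ)/def2-TZVP in 216, the other one in none, and the call is too close in 6; this pair was itself counted.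

Looking ahead to the next pair of this class, the difference at B3LYP-D3(BJ)/def2-SVP is kept as the estimate at B3LYP-D3(BJ)/def2-TZVP, with 0.7 kcal/mol either way covering eight cases out of ten; the lower member stays the lower in 216 of 222 pairs that can be ranked; the 0.4 kcal/mol of a difference compares with 0.6 kcal/mol for a reaction energy on its own: larger, though not double; the accuracy of either level is not what these counts test.

Held against that rule, this pair's difference changes by 0.2 kcal/mol, within the rule's 0.7 kcal/mol; and the propanoyl member keeps the lower reaction energy from B3LYP-D3(BJ)/def2-SVP to B3LYP-D3(BJ)/def2-TZVP.

How often such an estimate holds was counted on some computed cases of the class; for further cases it may hold less often.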